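`Clc1ccc([CH2:2][C:3][Cl:4])cc1`

Look first at what sits around the reacting atoms. C3 carries Cl4 and is bonded to only one other atom, C2. C2 carries two hydrogens, one of them named H2, and a benzene ring with a chlorine opposite that link. Here is the step as drawn: `Clc1ccc([CH2:2][C:3][Cl:4])cc1>>Clc1ccc(/[CH:2]=[CH:3]\[Cl:4])cc1`.

As drawn, from left to right, this step is a 1,2-shift of hydrogen in a singlet carbene.

What must change? The H2-C2 bond breaks, the H2-C3 bond forms, and C2-C3 rises to a double bond. Cl4 stays on C3 and the ring stays on C2.

Now you ask how high this step is, and the question turns out to have several correct answers. Which kind of energy do you mean? From which point do you count? Keep one thing in mind: all of these numbers belong to one and the same saddle point.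

Take the convention next: unless something else is named, an energy here is an electronic energy at ωB97M-V/def2-TZVP on geometries from B3LYP-D3(BJ)/def2-SVP in the gas phase and a barrier is counted from the reactant at its lowest located minimum. On that footing the step has a barrier of 10.1 kcal/mol above the reactant at its lowest located minimum, in electronic energy at ωB97M-V/def2-TZVP//B3LYP-D3(BJ)/def2-SVP in the gas phase.

What happens once the vibrations enter? Next comes a barrier of 8.5 kcal/mol above the reactant at its lowest located minimum, in electronic energy with zero-point energy at ωB97M-V/def2-TZVP//B3LYP-D3(BJ)/def2-SVP in the gas phase. And enthalpy? There you read a barrier of 8.2 kcal/mol above the reactant at its lowest located minimum, in enthalpy at ωB97M-V/def2-TZVP//B3LYP-D3(BJ)/def2-SVP in the gas phase.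

The free energy of activation is the difference in free energy between the transition state and the reactant, and it is the quantity that enters a rate constant. For this step you get a barrier of 9.2 kcal/mol above the reactant at its lowest located minimum, in free energy (harmonic, 1 atm) at ωB97M-V/def2-TZVP//B3LYP-D3(BJ)/def2-SVP in the gas phase. Seen as a shift, the barrier, counted from the reactant at its lowest located minimum, moves by 0.9 kcal/mol when free energy (harmonic, 1 atm) takes the place of electronic energy at B3LYP-D3(BJ)/def2-SVP in the gas phase: the two values count as about the same.

What about the standard state? Switching it gives a barrier of 9.2 kcal/mol above the reactant at its lowest located minimum, in free energy (harmonic, 1 M) at ωB97M-V/def2-TZVP//B3LYP-D3(BJ)/def2-SVP in the gas phase. And the low modes? Their treatment brings a barrier of 8.8 kcal/mol above the reactant at its lowest located minimum, in free energy (low modes after Grimme, 1 atm) at ωB97M-V/def2-TZVP//B3LYP-D3(BJ)/def2-SVP in the gas phase, and its partner at the other standard state is a barrier of 8.8 kcal/mol above the reactant at its lowest located minimum, in free energy (low modes after Grimme, 1 M) at ωB97M-V/def2-TZVP//B3LYP-D3(BJ)/def2-SVP in the gas phase.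

Now the starting point. So far every count began from the reactant at its lowest located minimum. Is there another place to begin? The path has a minimum of its own at the reactant end. Counted from that point, the step has a barrier of 10.1 kcal/mol above the minimum at the reactant end of the path, in electronic energy at ωB97M-V/def2-TZVP//B3LYP-D3(BJ)/def2-SVP in the gas phase.

Where does the step lead? The path ends at a reaction energy of -59.3 kcal/mol between the minima at the two ends of the path, in electronic energy at ωB97M-V/def2-TZVP//B3LYP-D3(BJ)/def2-SVP in the gas phase. The path also shows a reaction energy of -64.6 kcal/mol between the minima at the two ends of the path, in electronic energy at B3LYP-D3(BJ)/def2-SVP in the gas phase.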